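I start with the left side of the drawing: `O=[C:4]1[CH:5]=[C:3](Cl)[C@@H:9]1Oc1ccccc1`. The ring has four atoms, all carbon. C4 carries the carbonyl oxygen. C9 is bonded to C4 and carries the phenoxy group and one hydrogen. C3 carries the chlorine and is bonded to C9. C5 carries one hydrogen and stands between C4 and C3, with its double bond to C3. Now the right side: `O=[C:4]=[CH:5]/[C:3](Cl)=[CH:9]/Oc1ccccc1`. The ring is gone. C4-C9 breaks. C4-C5 rises to a double bond. C3-C9 rises to a double bond. C5-C3 drops to a single bond. The chain now runs from the oxygen through C4, C5 and C3 to C9, with the phenoxy group at its end.

The step drawn here, read from left to right, is an electrocyclic ring opening of a cyclobutenone to a vinylketene.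

I write down what I want to know. How high is the barrier of this step? Which barrier do I mean, when one saddle point can be quoted in several kinds of energy? What does each kind do to the number? And where does the step end, measured from its start?

Before any energy I fix the reference: barriers are counted from the reactant at its lowest located minimum; unless something else is named they are given in electronic energy, in the gas phase, at ωB97M-V/def2-TZVP//B3LYP-D3(BJ)/def2-SVP. I begin with the bare electronic energy. The step faces a 24.3 kcal/mol barrier in electronic energy above the reactant at its lowest located minimum at ωB97M-V/def2-TZVP//B3LYP-D3(BJ)/def2-SVP in the gas phase.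

Now I add the zero-point energy. The saddle point then stands at a 22.6 kcal/mol barrier in electronic energy with zero-point energy above the reactant at its lowest located minimum at ωB97M-V/def2-TZVP//B3LYP-D3(BJ)/def2-SVP in the gas phase. I note the shift as well. Going from electronic energy to electronic energy with zero-point energy at B3LYP-D3(BJ)/def2-SVP in the gas phase lowers the barrier, counted from the reactant at its lowest located minimum, by 1.7 kcal/mol.

Enthalpy is my next kind. The enthalpy of activation is the heat content of the saddle point minus that of the reactant, at constant pressure, with zero-point and thermal energy included. The step comes out with a 22.6 kcal/mol barrier in enthalpy above the reactant at its lowest located minimum at ωB97M-V/def2-TZVP//B3LYP-D3(BJ)/def2-SVP in the gas phase.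

I move on to free energy, with every mode treated as harmonic. The step carries a 22.6 kcal/mol barrier in free energy (harmonic, 1 atm) above the reactant at its lowest located minimum at ωB97M-V/def2-TZVP//B3LYP-D3(BJ)/def2-SVP in the gas phase. Going from electronic energy to free energy (harmonic, 1 atm) at B3LYP-D3(BJ)/def2-SVP in the gas phase lowers the barrier, counted from the reactant at its lowest located minimum, by 1.8 kcal/mol.

The low modes are the next choice, and I switch their treatment. The step now has a 22.7 kcal/mol barrier in free energy (low modes after Grimme, 1 atm) above the reactant at its lowest located minimum at ωB97M-V/def2-TZVP//B3LYP-D3(BJ)/def2-SVP in the gas phase. Going from electronic energy to free energy (low modes after Grimme, 1 atm) at B3LYP-D3(BJ)/def2-SVP in the gas phase lowers the barrier, counted from the reactant at its lowest located minimum, by 1.6 kcal/mol.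

The standard state remains, and I change it for each treatment in turn. The harmonic treatment gives a 22.6 kcal/mol barrier in free energy (harmonic, 1 M) above the reactant at its lowest located minimum at ωB97M-V/def2-TZVP//B3LYP-D3(BJ)/def2-SVP in the gas phase. The treatment after Grimme gives a 22.7 kcal/mol barrier in free energy (low modes after Grimme, 1 M) above the reactant at its lowest located minimum at ωB97M-V/def2-TZVP//B3LYP-D3(BJ)/def2-SVP in the gas phase.

That leaves the end of the path.

The step ends with a reaction energy in electronic energy between the minima at the two ends of the path at ωB97M-V/def2-TZVP//B3LYP-D3(BJ)/def2-SVP in the gas phase that comes to 0.4 kcal/mol.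

The step also shows a reaction energy in electronic energy between the minima at the two ends of the path at B3LYP-D3(BJ)/def2-SVP in the gas phase that comes to -1.9 kcal/mol.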